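`C[n:7]1[n:1][n:2][c:5](-c2ccc(-c3ccncc3)o2)[n:9]1`

A methyl group stands on N7 and a furan ring stands on C5 in the reaction `C[n:7]1[n:1][n:2][c:5](-c2ccc(-c3ccncc3)o2)[n:9]1>>C[N-:7][N+:9]#[C:5]c1ccc(-c2ccncc2)o1.[N:1]#[N:2]`. As drawn, from left to right, this step is a loss of dinitrogen from a 2-substituted tetrazole to a nitrile imine. The reactant's ring holds five atoms in the sequence N7, N1, N2, C5, N9, with N9 bonded back to N7, and C5 is its one carbon. N1, N2 and N9 carry no substituent. The furan ring is attached to C5 through a carbon next to its oxygen; the other carbon next to that oxygen bears a pyridine ring, attached through the carbon opposite the pyridine nitrogen. The reactant carries no formal charge as drawn. Two bonds break, C5-N2 and N7-N1, and each joins a nitrogen of the departing pair to one of the three atoms that remain. N1-N2 rises to a triple bond in the dinitrogen molecule. C5-N9 rises to a triple bond in the other product, an open chain that runs from the furan-bearing C5 through N9 to N7. In that chain N9 bears a formal positive charge and N7, with its methyl group, a formal negative charge, which leaves the product neutral overall. The zero of every barrier is the reactant at its lowest located minimum; all barriers rest on electronic energies from B3LYP-D3(BJ)/def2-SVP; a solvent model enters by single points alone, on the geometries optimised in the gas phase. This step's barrier is 43.8 kcal/mol in the gas phase and 47.3 kcal/mol in a conductor-like polarizable continuum model of acetonitrile, a shift of +3.5 kcal/mol with the change of medium. With 274 steps of this class counted, the median shift of the barrier is +3.0 kcal/mol; eight of ten lie between +1.0 kcal/mol and +3.6 kcal/mol; this step, itself counted, lies within that span. Where a further step of this class comes in, the estimate of the barrier in the conductor-like model of acetonitrile is the value in the gas phase plus 3.0 kcal/mol, plus or minus 2.0 kcal/mol, the farthest that the span runs from its median; the margin is as wide as the shift scatters in the class and says nothing of a model's accuracy; the margin of this class is larger than half of its median shift (2.0 kcal/mol against 3.0 kcal/mol): in eight of ten counted steps the barrier shifts the same way, by +1.0 kcal/mol at one end and +3.6 kcal/mol at the other. On the present step 43.8 kcal/mol plus 3.0 kcal/mol comes out at 46.8 kcal/mol; in the conductor-like model of acetonitrile the calculation finds 47.3 kcal/mol, and that leaves 0.5 kcal/mol, inside the margin; the barrier in the gas phase, left as it is, lies 3.5 kcal/mol from the value computed in the conductor-like model of acetonitrile.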